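The forecaster thought of the two carbon-sulfur bonds of the ring on seeing `C[C@@:6]1(c2cccc([N+](=O)[O-])c2)[CH:5]=[CH:3][CH2:4][S:8]1(=O)=O>>C/[C:6](c1cccc([N+](=O)[O-])c1)=[CH:5]/[CH:3]=[CH2:4].O=[S:8]=O`. It reasoned that both should break in concert and that C4 and C6 should rotate outward while the double bond shifts into a diene. The step drawn here, read from left to right, is a cheletropic loss of sulfur dioxide from a 3-sulfolene to a diene.

What can the drawing settle by itself? The ring has five members, one of them a sulfur bearing two oxygens. C6-S8 and C4-S8 break, C6-C5 and C3-C4 rise to a double bond, and C5-C3 drops to a single bond. The two ends of the ring differ: C6 carries a methyl group and a nitro-substituted aryl group, and C4 is a methylene. What the drawing leaves open is how far each bond has gone at the top of the path, and how high that top lies.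

The forecaster reasoned that breaking C6-S8 would leave partial positive or radical character on a tertiary benzylic carbon, stabilised by the aryl ring and the methyl group. It reasoned that breaking C4-S8 would leave a bare primary carbon. The forecaster expected the meta nitro group to temper that help slightly and to leave it in place. C6-S8 should therefore stretch farther than C4-S8. The forecaster judged that the diene would be only partly formed while both bonds would already be stretched, and it concluded that the transition state should be central. As for the height, the forecaster thought the substitution at C6 should bring the barrier beneath that of the unsubstituted ring. The forecaster argued that entropy should favour fragmentation, so the free-energy barrier should sit somewhat beneath the enthalpic one.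

Each of these claims needs a number. Does a single saddle point link the two sides? The optimised structure has a single imaginary frequency of 301i cm-1, and the path runs in one stage.

How long are the two bonds to begin with? The ring holds a C6-S8 distance of 1.91 Å at the reactant end of the path and a C4-S8 distance of 1.84 Å. And how far apart do the atoms stand at the top of the path? For the bond at the quaternary carbon the calculation has a C6-S8 distance of 2.48 Å at the transition state. The forecast of 2.45 Å for C6-S8 came out 0.03 Å too short, which counts as a hit. The methylene side shows a C4-S8 distance of 2.26 Å. The forecast of 2.15 Å for C4-S8 came out 0.11 Å too short, which counts as a hit.

A distance by itself does not say how much of a bond remains, so a second measure has to be brought in. By bond order is meant the Wiberg bond order in the IAO basis, by charge the IAO charge, at B3LYP-D3(BJ)/def2-SVP. Across the sulfur the calculation has a C6-S8 bond order of 0.25 at the transition state and a C4-S8 bond order of 0.37. What of the carbon frame, where the diene has to appear? Its three bonds show a C6-C5 bond order of 1.33, a C3-C4 bond order of 1.35 and a C5-C3 bond order of 1.51. And the motion that carries the molecule across the top? C6-S8 makes up 26% of the stretching of the two breaking bonds in the imaginary mode, and C4-S8 makes up 74% of the stretching of the two breaking bonds in the imaginary mode. Sulfur is the atom to check next: the path runs from S8 with a charge of 1.87 e at the reactant end of the path to S8 with a charge of 1.48 e at the transition state.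

How far has each breaking bond come, then? C6-S8 stands at 66% of its change in bond order, and C4-S8 stands at 50% of its change in bond order. On average the two breaking bonds stand at 58% of their change in bond order. Concerning the look of the whole structure, the blind forecast that the transition state would be central holds: the saddle point is central.

There remains the energy: what does the step cost, and where does it end? Energies are given in free energy (harmonic, 1 M) at ωB97M-V/def2-TZVP//B3LYP-D3(BJ)/def2-SVP in the gas phase, unless something else is named, and a barrier is counted from the reactant at its lowest located minimum. Over the whole step the calculation has a reaction energy of -1.7 kcal/mol in free energy (harmonic, 1 M) between the separate, relaxed molecules of the two sides at ωB97M-V/def2-TZVP//B3LYP-D3(BJ)/def2-SVP in the gas phase. The climb comes out as a barrier of 29.0 kcal/mol in free energy (harmonic, 1 M) above the reactant at its lowest located minimum at ωB97M-V/def2-TZVP//B3LYP-D3(BJ)/def2-SVP in the gas phase. The blind forecast of 30.0 kcal/mol for the barrier in free energy (harmonic, 1 M) above the reactant at its lowest located minimum at ωB97M-V/def2-TZVP//B3LYP-D3(BJ)/def2-SVP in the gas phase came out 1.0 kcal/mol too high, which counts as a hit.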